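Exam question: which bonds change in this step of a single molecule, how is its barrier corrected, and what margin does a further step of its class need? The answer starts from the drawn reaction, `C[C@@H:9]([O:6]O)[C@@H:7](C)[NH2:8]>>C[C@H:9]([NH2:8])[C@H:7](C)[O:6]O`, whose reacting carbons C7 and C9 are neighbours: each bears one methyl group and one hydrogen, C7 carries the amino group through N8, and C9 carries the hydroperoxy group through O6. In this step a carbon-nitrogen bond forms, a carbon-oxygen bond forms, a carbon-nitrogen bond breaks and a carbon-oxygen bond breaks; the steps of its class, steps that start from one molecule, taken from two public data sets and computed anew, all share this pattern of bonds between the same elements. Membership goes by the changing bonds and by which of them share an atom, not by what else the molecule bears; the largest member has 9 non-hydrogen atoms. The reactant is an open chain of four carbons with no ring and no formal charge; C7 and C9 are its two inner atoms, and both are stereocentres. N8 bears two hydrogens. O6 is bonded to C9 and to a second oxygen, and that second oxygen bears the hydrogen of the hydroperoxy group. Two bonds break, C7-N8 and C9-O6, and two bonds form, C9-N8 and C7-O6. At the saddle point C7, N8, C9 and O6 form a ring of four atoms. In the product C7 bears the hydroperoxy group through O6, and C9 bears the amino group through N8. Its two stereocentres carry the opposite marks to those of the reactant: as drawn, it is the reactant's mirror image. In this class one molecule passes through the saddle point; its barriers here are measured from the minimum at the reactant end of the path, at B3LYP-D3(BJ)/def2-SVP, on that level's own geometries and harmonic frequencies, the gas ideal at 1 atm, 298.15 K. To reach a free energy of activation the electronic barrier is corrected for zero-point energy, for thermal enthalpy and, through minus the temperature times its change, for entropy. In electronic energy the barrier is 76.8 kcal/mol, in free energy 73.9 kcal/mol: this step's correction comes to -2.9 kcal/mol. Four in five of 104 counted steps of the class show a correction from -5.5 kcal/mol to -2.4 kcal/mol, median -4.1 kcal/mol; this step's correction lies inside that range. With 4.1 kcal/mol taken off, the electronic barrier met the barrier in free energy within 1.7 kcal/mol in at least four of five counted steps; the same serves for a further step of the class. 76.8 kcal/mol less 4.1 kcal/mol leaves 72.7 kcal/mol; computed: 73.9 kcal/mol; the gap, 1.2 kcal/mol, lies inside the margin.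

How often such an estimate holds was counted on some computed cases of the class; for further cases it may hold less often.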